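Student: How high is the barrier for this step, and what does its transition state look like: `CC(C)[N:8]=[N+:6]=[N-:7].c1coc(C[C:3]#[CH:4])n1>>CC(C)[n:8]1[n:6][n:7][cH:4][c:3]1Cc1ncco1`?

Tutor: The forecaster thought that the methylene arm to the oxazole ring would leave the triple bond unactivated. I will follow that blind forecast, made from the structures alone, and only then turn to the calculation. The forecaster reasoned that the barrier should get no help from that arm.

Now read the drawing with me. N8 carries the isopropyl group, and N7 is the free end of the azide. C3 carries the methylene arm, and C4 is the end carbon with its hydrogen. N8 joins C3 and N7 joins C4, so the isopropyl group and the methylene arm end up on neighbouring atoms of the new ring.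

The forecaster argued that this closeness would make the barrier a little harder to climb. The forecaster judged that the isopropyl group would act as an ordinary alkyl donor and would make N7 a little more nucleophilic. It reasoned that N7 should therefore approach C4 closely. N8-C3 was expected to be the longer of the two new distances and N7-C4 the shorter. The forecaster concluded that the strong energy release on closing the ring would make the transition state early, with both forming bonds still long.

Now for the calculation. The step drawn here, read from left to right, is a 1,3-dipolar cycloaddition of an azide to an alkyne. Partner A is `CC(C)[N:8]=[N+:6]=[N-:7]`, which bears N6, N7 and N8, and partner B is `[CH:4]#[C:3]Cc1ncco1`, which bears C3 and C4. Two bonds form, N8-C3 and N7-C4, and the ring closes. On the frontier orbitals of the two partners, the gap from the HOMO of partner B to the LUMO of partner A at B3LYP-D3(BJ)/def2-SVP, 6.3 eV, is smaller than the gap from the HOMO of partner A to the LUMO of partner B at B3LYP-D3(BJ)/def2-SVP, 6.6 eV.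

Next, the saddle point itself, where the reacting atoms form a ring of five atoms. The optimised structure has a single imaginary frequency of 428i cm-1, and the path runs in one stage.

Take the nitrogen with the isopropyl group and the carbon with the methylene arm: the structure places N8-C3 at 2.22 Å at the transition state. The forecast of 2.35 Å for N8-C3 turned out 0.13 Å too long, which counts as a hit.

At the other end of the azide stands N7-C4 at 2.12 Å. The forecast of 2.15 Å for N7-C4 turned out 0.03 Å too long, which counts as a hit. For scale, the path closes on N8-C3 at 1.36 Å at the product end of the path and N7-C4 at 1.36 Å.

The next question is how far each bond has travelled at the saddle point. The bond orders are of Wiberg's kind, in the IAO basis and the charges are IAO charges, at B3LYP-D3(BJ)/def2-SVP. The two forming bonds show N8-C3 with a bond order of 0.26 at the transition state and N7-C4 with a bond order of 0.33. Inside the azide and the alkyne, the same structure has N8-N6 with a bond order of 1.48, N6-N7 with a bond order of 2.08 and C3-C4 with a bond order of 2.54. N8-C3 has covered 21% of the way to its product bond order, and N7-C4 has covered 24% of the way to its product bond order. N7-C4 and N8-C3 are about equally far along at the transition state, with a synchronicity of 0.93 at the transition state. On average the two forming bonds stand at 22% of their change in bond order at the transition state. The blind forecast that the transition state would be early holds: this is an early transition state.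

That leaves the energy, which is what you asked about at the outset. Energies are given in electronic energy at ωB97M-V/def2-TZVP//B3LYP-D3(BJ)/def2-SVP in the gas phase and a barrier is counted from the separated molecules, unless something else is named. Across the whole step, the calculation gives a -77.4 kcal/mol reaction energy at ωB97M-V/def2-TZVP//B3LYP-D3(BJ)/def2-SVP in the gas phase, in electronic energy, between the separate, relaxed molecules of the two sides. The climb to the saddle point comes out as a barrier of 17.1 kcal/mol at ωB97M-V/def2-TZVP//B3LYP-D3(BJ)/def2-SVP in the gas phase, in electronic energy, above the separated molecules. The blind forecast of 24.0 kcal/mol for the barrier in electronic energy above the separated molecules at ωB97M-V/def2-TZVP//B3LYP-D3(BJ)/def2-SVP in the gas phase turned out 6.9 kcal/mol too high.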